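Which bonds have to be made and which lose order can be read from the atom labels of the reaction as drawn: `N#Cc1cccc([C:8]#[N+:9][O-:4])c1.COC(=O)[C:6]#[C:7]C(F)(F)F>>COC(=O)[c:6]1[c:8](-c2cccc(C#N)c2)[n:9][o:4][c:7]1C(F)(F)F`. As drawn, from left to right, this step is a 1,3-dipolar cycloaddition of a nitrile oxide to an alkyne.

Two new bonds have to be made, C8-C6 and O4-C7, and they link the two molecules at both ends. The molecule on the left is a benzene ring carrying two groups meta to each other: a cyano group, drawn unchanged on both sides of the arrow, and the nitrile oxide group. In that group a ring carbon is attached to C8, C8 is triply bonded to N9, and N9 is singly bonded to O4, with a formal positive charge on N9 and a formal negative charge on O4. The molecule on the right is an alkyne with its triple bond between C6 and C7. C6 carries a methyl ester group through the carbonyl carbon, and C7 carries a trifluoromethyl group. Neither alkyne carbon bears a hydrogen. The pairing as drawn puts C8 on C6 and O4 on C7. C8-N9 drops to a double bond, and C6-C7 drops to a double bond. N9-O4 is drawn as a single bond on both sides, and no bond is drawn as broken. At the saddle point the reacting atoms form a ring of five atoms. The product holds a new five-membered ring of O4, N9, C8, C6 and C7, uncharged as drawn, with the cyanophenyl group on C8, the ester group on C6 and the trifluoromethyl group on C7.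

On geometries from B3LYP-D3(BJ)/def2-SVP throughout: electronic energies in the gas phase, with barriers from the separated molecules. The barrier of this step: 4.3 kcal/mol at B3LYP-D3(BJ)/def2-SVP; 7.6 kcal/mol at B3LYP-D3(BJ)/def2-TZVP; the move, +3.3 kcal/mol. The 111 steps of its class computed alike show +2.8 kcal/mol in the median for that change, eight of ten between +2.2 kcal/mol and +3.8 kcal/mol: this step lies inside that span. A next step of this class computed alike: its barrier at B3LYP-D3(BJ)/def2-SVP plus the class's median, give or take 1.0 kcal/mol, is what to expect at B3LYP-D3(BJ)/def2-TZVP: it held in eight of ten or more of these steps. This step's own sum, 7.1 kcal/mol, misses its barrier at B3LYP-D3(BJ)/def2-TZVP by 0.5 kcal/mol: within the allowance; without the median added the miss is 3.3 kcal/mol; this step is itself among the 111 steps counted.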